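`CC(C)(C)/[CH:7]=[CH:8]/[O:6][CH2:2][C:5]#[CH:3]>>CC(C)(C)[C@H:7]([CH:3]=[C:5]=[CH2:2])[CH:8]=[O:6]`

`c1ccc(O/[CH:7]=[CH:8]/[O:6][CH2:2][C:5]#[CH:3])cc1>>c1ccc(O[C@@H:7]([CH:3]=[C:5]=[CH2:2])[CH:8]=[O:6])cc1`

The pair shown is made of two reactions of a single class: from left to right as drawn, a propargyl Claisen-type [3,3]-sigmatropic rearrangement to an allene each time.

Both reactions share one reacting chain: a propargyl unit, with the alkyne C5-C3 and the methylene carbon C2, is bonded through O6 to the vinyl carbon C8, which is double-bonded to C7. The left-hand side of each reaction is a single molecule, a propargyl vinyl ether. The right-hand side of each is also a single molecule, an aldehyde whose C8 carries the carbonyl oxygen O6 and whose C7 carries an allene through C3.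

The right-hand side has a new carbon-carbon bond, C7-C3, and the bond O6-C2 is gone. C8-O6 rises to a double bond, and C7-C8 drops to a single bond. C2-C5 rises to a double bond, and C5-C3 drops from a triple to a double bond, so C2, C5 and C3 make up the allene.

The tert-butyl member and the phenoxy member differ in one group, which stands directly on C7, an atom whose bonds change. In the tert-butyl member, a tert-butyl group is bonded to C7 through its central carbon; in the phenoxy member, a phenoxy group is bonded to C7 through its oxygen. On the left-hand side, C7 is an alkene carbon carrying this group and one hydrogen. On the right-hand side, it is a stereocentre bonded to the group, that hydrogen, C8 and C3.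

Reaction energies are ranked with their signs, the more negative being the lower, and not ranked at 1.0 kcal/mol or less apart; the reaction energies compared come from the single level B3LYP-D3(BJ)/def2-SVP, for the gas phase; neither kind of energy has structures of its own: structures and harmonic frequencies are those of B3LYP-D3(BJ)/def2-SVP; one definition serves both members: right-hand side less left-hand side, taken between the reactant and the product, each at its lowest located minimum; each free energy is that of ideal gases at 1 atm and 298.15 K.

In electronic energy the reaction energy of the tert-butyl member is -23.3 kcal/mol and that of the phenoxy member -25.3 kcal/mol, so that the phenoxy member lies 2.0 kcal/mol lower.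

Taken in free energy, the reaction energy is -23.8 kcal/mol in the tert-butyl member's case and -26.4 kcal/mol in the phenoxy member's; the difference comes to 2.6 kcal/mol, and the lower value belongs to the phenoxy member.

Subtracting the tert-butyl member's reaction energy from the phenoxy member's gives the energy of a formal exchange: the phenoxy member's reaction forwards, the tert-butyl member's backwards.

On going from electronic energy to free energy the reaction energy of the tert-butyl member shifts by -0.5 kcal/mol, the one of the phenoxy member by -1.1 kcal/mol; with its sign, the difference is -2.0 kcal/mol before and -2.6 kcal/mol after the change, 0.6 kcal/mol apart.

For this class the count runs over 79 pairs, which draw on 54 reactions: a reaction energy shifts by 1.2 kcal/mol in the median, a difference by 0.9 kcal/mol (sizes only); eight in ten differences change by 1.5 kcal/mol at most; 69 pairs can be ranked in electronic energy, and in free energy the ranking is unchanged in 67, reversed in none and lost, as too close, in 2; this pair is part of that count.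

Looking ahead to the next pair of this class, the difference in electronic energy is kept as the estimate in free energy, with 1.5 kcal/mol either way covering eight cases out of ten; the ranking is kept in 67 of 69 ranked pairs; single reaction energies are shifted more, but less than twice as much: 1.2 kcal/mol against 0.9 kcal/mol in the median; the accuracy of the harmonic treatment is not what these counts test.

The rule, applied to this pair, misses by 0.6 kcal/mol, within the 1.5 kcal/mol allowed; in electronic energy as in free energy, the lower reaction energy belongs to the phenoxy member.

How often such an estimate holds was counted on some computed cases of the class; for further cases it may hold less often.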